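In `O=[C:6]1[CH2:2][C@H:7](OC(F)(F)F)[CH2:3]1>>O=[C:6]=[CH2:2].FC(F)(F)O[CH:7]=[CH2:3]`, two bonds have to be broken, C2-C7 and C3-C6. As drawn, from left to right, this step is a [2+2] cycloreversion of a cyclobutanone to a ketene and an alkene. The reactant `O=[C:6]1[CH2:2][CH:7](OC(F)(F)F)[CH2:3]1` has a four-membered ring made up of C6, C2, C7 and C3. C6 is the carbonyl carbon of the ring, doubly bonded to its oxygen. C2 and C3 are methylene carbons, one on each side of C6, and both are also bonded to C7. C7 lies across the ring from C6 and carries one hydrogen and a trifluoromethoxy group, attached through its oxygen. The two bonds to be broken lie opposite each other in the ring, and the ring splits across them into two fragments. C2-C6 rises to a double bond in the ketene `[CH2:2]=[C:6]=O`, where C6 bears the oxygen and C2 two hydrogens. C7-C3 rises to a double bond in the alkene `[CH2:3]=[CH:7]OC(F)(F)F`, where C7 bears the trifluoromethoxy group and C3 is a terminal methylene. On geometries from B3LYP-D3(BJ)/def2-SVP throughout: electronic energies in the gas phase, with barriers from the reactant at its lowest located minimum. From B3LYP-D3(BJ)/def2-SVP to B3LYP-D3(BJ)/def2-TZVP this step's barrier goes from 50.6 kcal/mol to 47.4 kcal/mol: by -3.2 kcal/mol. Eight of ten of the 44 steps of its class computed alike show a move between -4.3 kcal/mol and -3.1 kcal/mol, with a median of -3.5 kcal/mol: this step lies inside that span. For a next step of this class computed alike, add the class's median to its barrier at B3LYP-D3(BJ)/def2-SVP and allow 0.8 kcal/mol either way for the barrier at B3LYP-D3(BJ)/def2-TZVP: it held in eight of ten or more of these steps. Taken as it is, this step's barrier at B3LYP-D3(BJ)/def2-SVP misses the one at B3LYP-D3(BJ)/def2-TZVP by 3.2 kcal/mol; adding the median gives 47.1 kcal/mol and leaves 0.3 kcal/mol: within the allowance. The 44 steps counted include this step.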